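Study notes, structures as drawn. On the carbene `C[O:6][C:1]CC(F)F`, C1 carries a methoxy group through O6 and a difluoroethyl chain, with both fluorines on the chain's end carbon, two bonds from C1. On the silane `C[SiH3:2]`, Si2 carries a methyl group and three hydrogens, H2 among them. The product side is one molecule, `C[O:6][C@@H:1](CC(F)F)[SiH2:2]C`. As drawn, from left to right, this step is an insertion of a singlet carbene into the Si-H bond of a hydrosilane.

Reading the labels across: two bonds are new on the product side, C1-Si2 and C1-H2. One bond is gone, Si2-H2. H2 is bonded to Si2 on the left and to C1 on the right. C1 has two neighbours in the carbene and four in the product, where methoxy, difluoroethyl, methylsilyl and hydrogen make it a stereocentre; the drawing gives one configuration at it. At Si2, C1 takes the place of H2.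

The class is one in which two molecules become one; geometries, harmonic frequencies and energies are all computed at B3LYP-D3(BJ)/def2-SVP in the gas phase; each reaction energy is the difference between the separate, relaxed molecules of the two sides: what the product side has, less what the reactant side has; each species counts as an ideal gas at 1 atm, 298.15 K. This step's reaction energy is -69.1 kcal/mol in electronic energy and -52.5 kcal/mol in free energy: a correction of +16.6 kcal/mol. The entropy term alone comes to +12.2 kcal/mol: the product is one molecule where two moved and turned freely, and that motion is now vibration; the rest of the correction, +4.4 kcal/mol, is zero-point energy and thermal enthalpy. Over all 22,021 computed steps in which two molecules become one, whatever their class, none larger than 28 non-hydrogen atoms, the middle one of the corrections is +18.1 kcal/mol; four in five stay between +16.1 kcal/mol and +19.7 kcal/mol; for a step whose class is not counted, that gives: electronic reaction energy plus 18.1 kcal/mol, margin 2.0 kcal/mol. The margin is too narrow for some kinds of joining, though, whose correction is only about 15 kcal/mol. Set apart as this class, 39 counted steps show a median correction of +16.8 kcal/mol, with +15.1 kcal/mol to +18.3 kcal/mol for four in five; this step lies inside that range. With the class known, add 16.8 kcal/mol to a further step's electronic reaction energy to get the one in free energy, with a margin of 1.7 kcal/mol, as far as that range reaches from the median; both margins are on the correction between the two kinds of energy, neither on the level's own error. Worked on this step, the rule by the count of molecules gives -51.0 kcal/mol; computed: -52.5 kcal/mol; 1.5 kcal/mol apart, inside the count's margin of 2.0 kcal/mol. The class's rule yields -69.1 kcal/mol plus 16.8 kcal/mol, that is -52.3 kcal/mol, and leaves 0.2 kcal/mol to the computed -52.5 kcal/mol: inside the class's margin of 1.7 kcal/mol; the nearer estimate is the class's.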